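`COC(=O)[C@:3]12[C@@H](c3nccs3)C[C@H:4]([CH:8]=[CH:6]1)[O:2][C:7]2=O`

Notes on this step, written for later. Start at C3: it is a quaternary carbon carrying the methyl ester, and it is joined to C7, the lactone carbonyl carbon. It also bonds to C6 of the ring alkene and to a ring carbon bearing the thiazole. C7 links through O2 to C4, a bridgehead carbon with a hydrogen, a ring methylene and C8 as neighbours. C6 and C8 are the two alkene carbons, so the six-membered carbocycle is bridged across C3 and C4 by the lactone unit C7 and O2.

The reaction as drawn: `COC(=O)[C@:3]12[C@@H](c3nccs3)C[C@H:4]([CH:8]=[CH:6]1)[O:2][C:7]2=O>>COC(=O)[C:3]1=[CH:6][CH:8]=[CH:4]C[C@@H]1c1nccs1.O=[C:7]=[O:2]`

As drawn, from left to right, this step is a retro-Diels-Alder loss of carbon dioxide from the bicyclic adduct of a 2-pyrone and an alkene.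

Two bonds break, C3-C7 and C4-O2, and C7 leaves with O2 as carbon dioxide. O2-C7 rises to a double bond. In the ring, C3-C6 and C8-C4 each rise to a double bond, and C6-C8 drops to a single bond. The ester stays on C3, and the thiazole stays on the carbon next to it.

From the structures alone, C3-C7 would be expected to stretch first. The forecaster reasoned that the ester would stabilize negative character on C3 and that the oxygen next to C7 would stabilize positive character there. It argued that the lone pair on O2 would already be donating into the carbonyl, and it concluded that C4-O2 would lag. The forecaster expected one transition state and no intermediate, so a single stage. It reasoned that loss of carbon dioxide from a bridged lactone like this would need moderate heating, and it judged that the substituents would help. A strongly exothermic step with weakened bonds should reach an early transition state.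

Now the path. For the energies, barriers are counted from the minimum at the reactant end of the path; unless something else is named they are given in electronic energy, in the gas phase, at B3LYP-D3(BJ)/def2-SVP. The bond orders are of Wiberg's kind, in the IAO basis and the charges are IAO charges.

The two bonds to watch are C3-C7 and C4-O2: at 5% of the stretch of the path in which the bonds change the electronic energy at B3LYP-D3(BJ)/def2-SVP in the gas phase is 7.5 kcal/mol above the minimum at the reactant end of the path, with C3-C7 at 1.58 Å (bond order 0.87), C4-O2 at 1.63 Å (0.80).

Where does the transition state lie? The transition state comes at 50% of the stretch of the path in which the bonds change.

Back to C3-C7 and C4-O2: at 50% of the stretch of the path in which the bonds change the electronic energy at B3LYP-D3(BJ)/def2-SVP in the gas phase is 29.2 kcal/mol above the minimum at the reactant end of the path, with C3-C7 at 1.88 Å (bond order 0.51), C4-O2 at 2.07 Å (0.32).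

As for position, the blind forecast that the transition state would be early does not hold: judged by how far the bond changes have come at the transition state, 54% on average (under 40% early, over 60% late), the transition state is central; the per cent of the stretch says where it lies on the way, which is another measure.

How high is the top? Computed, the climb is a 36.2 kcal/mol barrier in electronic energy above the minimum at the reactant end of the path at ωB97M-V/def2-TZVP//B3LYP-D3(BJ)/def2-SVP in the gas phase. The path itself has a 29.2 kcal/mol barrier in electronic energy above the minimum at the reactant end of the path at B3LYP-D3(BJ)/def2-SVP in the gas phase. The blind forecast of 28.0 kcal/mol for the barrier in electronic energy above the minimum at the reactant end of the path at B3LYP-D3(BJ)/def2-SVP in the gas phase came out 1.2 kcal/mol too low, which counts as a hit.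

Do the two bonds change together or one after the other? C4-O2 reaches half of its change at 40% of the stretch of the path in which the bonds change, and C3-C7 reaches half of its change at 54% of that stretch. C4-O2 is further along than C3-C7 at the transition state. On the sequence: the blind forecast that C3-C7 would change before C4-O2 along the path has the numbers leaning against it: they put C4-O2 ahead, though not by enough on every measure for a firm call.

The forecast that the path would run in one stage holds: the path has a single stage.

The point at 50% of the stretch of the path in which the bonds change is not the path's end: its energy stands 47.2 kcal/mol above the minimum at the product end of the path. The step has a reaction energy in electronic energy between the minima at the two ends of the path at B3LYP-D3(BJ)/def2-SVP in the gas phase that comes to -18.0 kcal/mol.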